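A: Here is the step as drawn: `c1ccc(NS(=O)(c2cccc([C:5]#[CH:9])c2)=O)cc1-c1nc(NC(=O)C)sc1.[N-:7]=[N+:4]=[N:8]C1CCCCC1>>[n:7]1[n:4][n:8]([c:5]([cH:9]1)-c1cc(S(Nc2cccc(-c3csc(n3)NC(C)=O)c2)(=O)=O)ccc1)C1CCCCC1`. The forecaster thought at once of a concerted thermal addition with no metal present.

B: What does the drawing itself fix?

A: In kind, the step is a cycloaddition of an azide to a terminal alkyne that gives the 1,5-triazole. C5 carries the aryl ring and C9 is the terminal alkyne carbon. N8 carries the cyclohexyl group and N7 is the terminal azide nitrogen. C9-N7 forms and C5-N8 forms, and the triazole ring closes.

B: Where did the forecaster expect the cost to sit?

A: It reasoned that the cost would lie in distorting both partners. It expected the azide to bend strongly from linearity, and it expected the alkyne to bend at both carbons. The forecaster argued that the strong bonds of the triazole should arrive only beyond the transition state.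

B: And the substituents?

A: The forecaster judged that the remote sulfonyl-nitrogen substituent should barely change the electronics. It assumed that the thiazole and acetamide portions would be spectators. It expected the cyclohexyl group next to the aryl ring to cost slightly. The forecaster concluded that the barrier should be slightly raised on that account. It reasoned that a contact between the partners would be partly lost at the transition state, which would add a little more.

B: And the two new bonds?

A: The forecaster expected C9-N7 to be the more advanced bond. It reasoned that the terminal carbon and the terminal nitrogen should meet easily. It thought the aryl group on C5 could stabilise developing charge or spin, so that bonding there could fall behind. It expected the cyclohexyl group and the aryl ring to hold N8 farther away.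

B: And the calculation?

A: Both energies and geometries come from the neural network potential OrbMol v2. The potential aims to copy ωB97M-V/def2-TZVPD. A small network taught on related steps at the potential's target DFT level corrected both geometries and energies. Throughout, gas-phase electronic energy is meant, measured from the two partners' complex.

B: How high does the barrier lie?

A: The computation gives a barrier that comes to 24.8 kcal/mol. The blind forecast of 24.5 kcal/mol for the barrier lies 0.3 kcal/mol under the calculated value. The start is one located arrangement of the partners, in one conformer, which need not be the lowest.

B: And the overall energy change?

A: The step comes with a reaction energy of -67.2 kcal/mol, from start to end of the path.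

B: How far have the bonds changed at the saddle point?

A: Charges and Wiberg bond orders come from GFN2-xTB. For the new bonds there are C9-N7 with a bond order of 0.33 in the transition state and C5-N8 with a bond order of 0.24. In the alkyne and the azide there are C9-C5 with a bond order of 2.50, N8-N4 with a bond order of 1.49 and N4-N7 with a bond order of 2.04.

B: And in the product?

A: The product has C9-N7 at 1.35 Å in the path's last minimum and a C5-N8 distance of 1.36 Å in the path's last minimum.

B: Now the distances at the saddle point.

A: The computed structure has C9-N7 at 2.05 Å at the saddle. The guess of 2.00 Å for C9-N7 is 0.05 Å shorter than the calculated value.

B: And C5-N8?

A: Next comes a C5-N8 distance of 2.19 Å in the transition state. The forecast of 2.25 Å for C5-N8 is 0.06 Å longer than the calculated value.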